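`C[N+:1]([BH-:4](c1ccco1)c1ccco1)=[CH2:2]`

A: Boron B4 carries two furyl rings and the hydrogen H4, and it is bonded to N1. N1 carries a methyl group and is double-bonded to the methylene end C2. The formal charges as drawn are plus on N1 and minus on B4. The whole step reads `C[N+:1]([BH-:4](c1ccco1)c1ccco1)=[CH2:2]>>C[N:1]([B:4](c1ccco1)c1ccco1)[CH3:2]`.

B: What has to change between the two sides?

A: The H4-C2 bond forms and the B4-H4 bond breaks. C2-N1 drops to a single bond, and the product side carries neither formal charge. The step drawn here, read from left to right, is a hydride shift from boron to carbon in the Lewis adduct of a borane and an imine. The step starts from the Lewis adduct of the borane and the imine, and the B-N bond stays; the saddle point and the path are computed here for that adduct alone, in the gas phase.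

B: Then the questions are plain. How far is H4 from B4 at the saddle point, and how far from C2? How far has each bond order moved? What happens to the charges on H4 and C2? Is there an intermediate along the way?

A: Distances come next. The reactant end has a B4-H4 distance of 1.23 Å at the reactant end of the path. The optimised saddle point has H4-C2 at 1.89 Å and B4-H4 at 1.27 Å at the transition state. The product end has an H4-C2 distance of 1.10 Å at the product end of the path.

B: And in terms of bond order?

A: By bond order is meant the Wiberg bond order in the IAO basis, by charge the IAO charge, at B3LYP-D3(BJ)/def2-SVP. The saddle point has an H4-C2 bond order of 0.12 at the transition state and a B4-H4 bond order of 0.74. Around nitrogen, the same structure has a C2-N1 bond order of 1.50 and a B4-N1 bond order of 0.62.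

B: Where does that place the saddle point between reactant and product?

A: Counted as progress, H4-C2 stands at 13% of its change in bond order, and B4-H4 stands at 20% of its change in bond order. The two forming and breaking bonds have made 16% of their change in bond order on average, and this is an early transition state.

B: What do the charges do on the atoms at each end of the shift?

A: The calculation places -0.03 e on H4 at the reactant end of the path and 0.03 e on H4 at the transition state. For the methylene carbon it places -0.06 e on C2 at the reactant end of the path and 0.01 e on C2 at the transition state.

B: Any intermediate?

A: The path has a single stage.

B: How high is the saddle point, then?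

A: Energies are given in free energy (harmonic, 1 atm) at ωB97M-V/def2-TZVP//B3LYP-D3(BJ)/def2-SVP in the gas phase and a barrier is counted from the reactant at its lowest located minimum, unless something else is named. The climb comes out as a barrier that comes to 31.5 kcal/mol above the reactant at its lowest located minimum, in free energy (harmonic, 1 atm) at ωB97M-V/def2-TZVP//B3LYP-D3(BJ)/def2-SVP in the gas phase.

B: And where does the step end?

A: The step closes with a reaction energy of -26.5 kcal/mol between the reactant and the product, each at its lowest located minimum, in free energy (harmonic, 1 atm) at ωB97M-V/def2-TZVP//B3LYP-D3(BJ)/def2-SVP in the gas phase.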